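I start with the drawing. `C(CCC[N:9]1C[C@H](c2c(c(c(cc2)C)C)C1)c1ccccc1)N.[CH3:4][Cl:3]>>Cc1ccc2c(c1C)C[N@+:9](CCCCN)([CH3:4])C[C@H]2c1ccccc1.[Cl-:3]` N9 is a ring nitrogen with three carbon groups on it. Two are ring methylene groups. The third is a chain of four methylene groups, and the chain's last carbon bears a primary amino group. That amino group is unchanged on both sides of the drawing. C4 is the methyl carbon. It bears three hydrogens and Cl3, and nothing else. In kind, the step is a displacement of halide from an alkyl halide by a tertiary amine. Now I list the changes. N9-C4 forms. C4-Cl3 breaks. In the product, N9 carries four carbon groups and a positive charge, and Cl3 is a chloride ion.

That leaves four questions. How long are these two bonds at the transition state? How far has each one changed there? Which partner gives up electrons? How large is the barrier?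

I take the lengths, with the two ends of the change as my references. For the reactant side I note C4-Cl3 of length 1.79 Å at the reactant end. For the product side I note N9-C4 of length 1.50 Å at the path's end. Between them, the saddle point shows N9-C4 of length 1.92 Å and C4-Cl3 at 2.35 Å at the saddle.

Lengths alone are two different scales, so I want a second measure. Here the charges and the Wiberg bond orders come from GFN2-xTB. The transition state carries a bond order of 0.43 for N9-C4 at the transition state, beside a bond order of 0.48 for C4-Cl3.

Next I ask about the electrons. The substrate has given up charge at the transition state, and the chloromethane has taken up charge at the saddle point.

Now I turn to the height, and barriers start from the separate molecules, in gas-phase free energy (low modes treated after Grimme, at 298 K and 1 atm), where nothing else is named. The source of both energies and geometries is OrbMol v2, which is a neural network potential. For this step the calculation yields a barrier that comes to 38.7 kcal/mol. A single starting conformer underlies the barrier. The potential imitates ωB97M-V in def2-TZVPD.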